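Start at the reactant end of the path, where every bond still stands as drawn: `C/[N:3]=[N+:5](\C)[N-:8]C(=O)C(F)(F)F.CO/[CH:1]=[CH:6]/C>>CO[C@H:1]1[N:8](C(=O)C(F)(F)F)[N:5](C)[N:3](C)[C@@H:6]1C`. As drawn, from left to right, this step is a 1,3-dipolar cycloaddition of an azimine to an alkene.

Note to self on the azimine: it is a chain of three nitrogens, N3, N5 and N8. N3 is a terminal nitrogen with a methyl group on it, and it has a double bond to N5. N5 is the central nitrogen, with its own methyl group and the formal plus charge. N8 is the other terminal nitrogen, with the formal minus charge, and a single bond joins it to N5. On N8 sits a trifluoroacetyl group: the carbonyl carbon is attached directly to N8, and the three fluorines are on the carbon next to that carbonyl. The two ends of the chain carry different groups, methyl on N3 and trifluoroacetyl on N8.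

Now the alkene. C1 and C6 share the double bond, and each holds one hydrogen. C1 carries a methoxy group through its oxygen, and C6 carries a methyl group. This partner also differs at its two ends.

What has to change between the drawings: two bonds form. N3-C6 joins the methyl-bearing end of the chain to the methyl-bearing alkene carbon. N8-C1 joins the acylated end of the chain to the carbon with the methoxy group. C6-C1 drops to a single bond. N3-N5 drops to a single bond. N5-N8 is drawn single on both sides of the arrow. No bond breaks as drawn, and the formal charges on N5 and N8 are gone in the product.

The product is a saturated ring of five atoms, running C1, N8, N5, N3, C6 and back to C1, with the three nitrogens in a row. Each ring atom keeps its group: methoxy on C1, trifluoroacetyl on N8, methyl on N5, N3 and C6. C1 and C6 are drawn as stereocentres.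

In the calculation, the reacting atoms at the saddle point form a ring of five atoms, and the shape is exo. Endo and exo go by the alkene's methyl group here, and not by its ether group. Where on the path, running from there down to both ends, does that point lie for N3-C6 and N8-C1?

At B3LYP-D3(BJ)/def2-SVP in the gas phase: electronic energies, counted from the complex of the two partners; a bond's progress is the share made of its change in Wiberg bond order between the path's two ends. The barrier comes to 9.3 kcal/mol, the reaction energy to -34.7 kcal/mol. The saddle point in numbers: N3-C6 2.05 Å (bond order 0.43) and N8-C1 2.22 Å (bond order 0.28). The 45 steps of its class, computed alike, have a median of 39% for how far the two forming bonds have come at the saddle point, and eight of ten lie between 35% and 41%; here it is 36% on the mean: this step lies at the lower edge of that span, within a point of its end. Up to a reaction energy of -26.9 kcal/mol, their median, these steps make up the more downhill half, with saddle points at a median of 38%; the other half at 40%: in this class the bonds have come less far at the saddle points of the more downhill steps; this step is of the more downhill half. Taken class by class, 87 classes computed alike: the classes' saddle points lie at a median of 27% in the third with the most downhill median reaction energies (-107.9 kcal/mol to -31.5 kcal/mol), 39% in the middle third, 51% in the third at the uphill end (-9.5 kcal/mol to +39.7 kcal/mol); this step's class, at -26.9 kcal/mol, belongs to the middle third; for related steps textbooks know this direction, the more downhill the earlier the saddle point, as the Hammond postulate. In this step's class the bonds have come within 4 points of the class's median in eight of ten or more of the steps: so much to allow for on a next step of the class; less far the more downhill that next step is.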